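Which groups sit on the reacting atoms in `Fc1c(F)c(F)c(-c2ccc[n:3]c2)c(F)c1F.C[C:6](=[O:4])[O:9][OH:5]>>Fc1c(F)c(F)c(-c2ccc[n+:3]([O-:5])c2)c(F)c1F.C[C:6]([OH:4])=[O:9]`? N3 is the ring nitrogen of a six-membered pyridine ring, bonded to two ring carbons and carrying no substituent. One ring carbon lies between N3 and the carbon that bears a pentafluorophenyl group, whose five fluorines take every remaining position of that second ring. The other reactant is peracetic acid, which holds three oxygens. O5 stands at the end of its peroxy chain, bonded to H5 and to O9, and O9 links O5 to C6. C6 carries a methyl group and O4, drawn as a doubly bonded oxygen.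

As drawn, from left to right, this step is an oxidation of a pyridine at nitrogen to its N-oxide by a peracid.

What stands on the product side? In `[O-:5][n+:3]1cccc(-c2c(F)c(F)c(F)c(F)c2F)c1` the pyridine ring bears O5 on N3, and O5 has no other partner. The drawing gives N3 a formal positive charge and O5 a formal negative charge, on neighbouring atoms of a molecule that is neutral overall. The second product, `C[C:6](=[O:9])[OH:4]`, is acetic acid: C6 still carries its methyl group, O9 is now its doubly bonded oxygen, and O4 is a hydroxyl oxygen bearing the former H5.

Which bonds are new, and which are gone? N3-O5 and H5-O4 are the two new bonds, while O5-H5 and O5-O9 are the two bonds lost. O5 passes from O9 to N3, and H5 passes from O5 to O4.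

What becomes of the two bonds at C6? C6-O4 drops to a single bond, and O9-C6 rises to a double bond.

All energies are electronic energies in the gas phase; reaction energies are differences between the separate, relaxed molecules of the two sides; the two levels differ in how the energy is computed, not in the structures: the geometries are those of B3LYP-D3(BJ)/def2-SVP. This step's reaction energy is -24.6 kcal/mol at B3LYP-D3(BJ)/def2-SVP and -20.4 kcal/mol at ωB97M-V/def2-TZVP: a shift of +4.2 kcal/mol. In this class, with 58 steps counted, the shift has a median of +4.1 kcal/mol, eight of ten from +3.8 kcal/mol to +5.0 kcal/mol; among those counted, this step lies inside that span. For a further step of this class, its reaction energy at B3LYP-D3(BJ)/def2-SVP plus 4.1 kcal/mol stands for the one at ωB97M-V/def2-TZVP; 0.9 kcal/mol is the margin (how far that span reaches from its median); the margin tells how well the one level can stand in for the other in this class, not how accurate either is. Applied to this step, the rule turns -24.6 kcal/mol into -20.5 kcal/mol (plus 4.1 kcal/mol); at ωB97M-V/def2-TZVP the calculation gives -20.4 kcal/mol, a gap of 0.1 kcal/mol, inside the margin.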